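Let us put the step on the board and read the neighbours of the reacting atoms: `O=C(OC(C)(C)C)N[C@@H]1CCN([C@H](c2ccncc2)c2cc(OC)c(OC)[c:2]c2OC[CH:5]=[CH2:1])C1>>c1cc(ccn1)[C@@H](N1C[C@@H](CC1)NC(=O)OC(C)(C)C)c1c2[c:2](c(c(OC)c1)OC)[C@@H:5]([CH2:1])CO2`. C2 is the ring carbon that carries the unpaired electron, and it is drawn with no hydrogen. On one side of C2 stands a ring carbon with a methoxy group; on the other stands the ring carbon with the ether oxygen. Next to that oxygen-bearing carbon is a ring carbon joined to a stereogenic carbon, which holds a pyridine ring and a pyrrolidine nitrogen. From the ether oxygen we go through a methylene group to C5, the inner carbon of the double bond, and C1 is its terminal methylene carbon.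

As drawn, the step is a five-membered ring closure by an aryl radical onto an allyl group. Now we count the changes. The C5-C2 bond forms, and C1-C5 becomes a single bond, with the unpaired electron on C1 in the product. No bond breaks as drawn.

How close do C5 and C2 come at the saddle point, and how long is the C1-C5 bond there? The calculation places C5-C2 at 2.35 Å at the transition state, beside C1-C5 at 1.34 Å at the saddle point. The double bond of the allyl group has C1-C5 of length 1.32 Å at the reactant end of the path. The closed ring has C5-C2 of length 1.52 Å at the path's end, alongside C1-C5 at 1.48 Å at the product end of the path.

How high is the barrier, and where does the step come out? For the energies, barriers start from the path's first minimum, as gas-phase electronic energy. The energies and coordinates were taken from OrbMol v2, a neural network potential. For this ring closure we find a barrier that comes to 4.1 kcal/mol. The step as a whole has a reaction energy that comes to -33.9 kcal/mol from one end of the path to the other. The path started from a single starting conformer. The potential was built to copy ωB97M-V/def2-TZVPD.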